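In the azide `COC(=O)[N:2]=[N+:1]=[N-:3]`, N2 carries a methoxycarbonyl group, and the chain of three nitrogens runs from N2 through N1 to the unsubstituted end, N3. In the alkyne `FC(F)(F)OC[C:9]#[CH:7]`, C7 is a terminal carbon with one hydrogen, and C9 carries a methylene group whose oxygen bears a trifluoromethyl group. The product drawn for these two molecules is `COC(=O)[n:2]1[n:1][n:3][c:9](COC(F)(F)F)[cH:7]1`. The step drawn here, read from left to right, is a 1,3-dipolar cycloaddition of an azide to an alkyne. The azide is drawn with a formal positive charge on N1 and a formal negative charge on N3, whereas the alkyne and the product carry no formal charges. The product is a single molecule holding every atom of both reactants, and its new ring is five-membered, with three nitrogen atoms and two carbon atoms. Two bonds form. The new bond N2-C7 joins the nitrogen bearing the methoxycarbonyl group to the terminal alkyne carbon, and the new bond N3-C9 joins the unsubstituted end of the azide to the alkyne carbon bearing the methylene group. In the ring, C7 and its hydrogen stand between N2 and C9, and N1 stands between N2 and N3. Electronic energies in the gas phase are used throughout; a reaction energy is the difference between the separate, relaxed molecules of the two sides; the two levels differ in how the energy is computed, not in the structures: the geometries are those of B3LYP-D3(BJ)/def2-SVP. The reaction energy of this step is -64.8 kcal/mol at B3LYP/def2-SVP, -70.2 kcal/mol at B3LYP-D3(BJ)/def2-SVP: the reaction energy shifts by -5.4 kcal/mol. In this class, with 427 steps counted, the shift has its median at -6.7 kcal/mol; -8.2 kcal/mol to -5.3 kcal/mol holds eight of ten; this step, one of those counted, lies inside that span. Given a further step of the class, take 6.7 kcal/mol off its reaction energy at B3LYP/def2-SVP to estimate the one at B3LYP-D3(BJ)/def2-SVP, with a margin of 1.5 kcal/mol (how far that span reaches from its median); that margin is on the change of level alone. For this step the rule yields -64.8 kcal/mol less 6.7 kcal/mol, that is -71.5 kcal/mol, where B3LYP-D3(BJ)/def2-SVP gives -70.2 kcal/mol, a gap of 1.3 kcal/mol, inside the margin.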